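Notes to self, for this step: `CC(C)[CH:3]=[C:8]=O.COC(=O)OC[CH:2]=[O:9]>>COC(=O)OC[C@H:2]1[C@H:3](C(C)C)[C:8](=O)[O:9]1`.

The forecaster's first thought on seeing the structures was that the cumulated carbon-carbon-oxygen system of the ketene would meet the carbonyl group of the aldehyde and close a lactone ring. The step drawn here, read from left to right, is a [2+2] cycloaddition of a ketene with a carbonyl compound to a beta-lactone. Partner A is `CC(C)[CH:3]=[C:8]=O`, which bears C3 and C8, and partner B is `COC(=O)OC[CH:2]=[O:9]`, which bears C2 and O9.

Reading the drawing before any number. The isopropyl group stands on C3, and C8 is the middle carbon of the ketene, carrying its own oxygen. C2 is the aldehyde carbon, joined through a methylene to the oxygen of the methyl carbonate group. Two bonds form, C3-C2 and C8-O9. C3-C8 drops to a single bond, and C2-O9 drops to a single bond. The product holds a four-membered ring with a carbonyl group in it.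

From these structures the forecaster reasoned that C8 was the electrophilic site of the ketene. It reasoned that O9 was the nucleophilic partner. The forecaster expected C8-O9 to be partly formed at the transition state, and it expected C3-C2 to be still long there. The isopropyl group on C3 was expected to add slight electron donation and to raise the barrier relative to an unsubstituted ketene. The forecaster assumed that this group would leave the mechanism unchanged. The forecaster thought the carbonate-bearing methylene would make the aldehyde carbonyl somewhat more electrophilic, and it thought this would help with the C3-C2 bond. The forecaster argued that the four-membered ring and an orbital crossing only partly allowed should both add to the barrier in the absence of a Lewis acid. The transition state as a whole was expected to lie roughly midway between reactants and product.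

Now the calculation, in the order I want to reread it: lengths, bond orders, charges, energies. How long are the two new bonds at the saddle point? The optimised structure has C3-C2 measuring 2.27 Å at the transition state. The forecast of 2.30 Å for C3-C2 was 0.03 Å too long, which counts as a hit. Turning to the carbon-oxygen bond, the same structure has C8-O9 measuring 1.84 Å. The forecast of 1.85 Å for C8-O9 was 0.01 Å too long, which counts as a hit. For scale, the ring in the product has C3-C2 measuring 1.54 Å at the product end of the path and C8-O9 measuring 1.38 Å.

How far have the bonds come? By bond order is meant the Wiberg bond order in the IAO basis, by charge the IAO charge, at B3LYP-D3(BJ)/def2-SVP. The two new bonds come out with a C3-C2 bond order of 0.33 at the transition state and a C8-O9 bond order of 0.40. On the side of the bonds being given up, the structure has a C3-C8 bond order of 1.37 and a C2-O9 bond order of 1.43. C3-C2 stands at 34% of its change in bond order, and C8-O9 stands at 38% of its change in bond order. On average the two forming bonds stand at 36% of their change in bond order, with a synchronicity of 0.94 at the transition state. C8-O9 and C3-C2 are about equally far along at the transition state. As to where the saddle point stands along the path, the blind forecast that the transition state would be central does not hold: the transition state is early. The path has a single stage.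

Which way does charge go? The frontier orbitals come first in my notes: the calculation places the HOMO of partner A at -6.2 eV at B3LYP-D3(BJ)/def2-SVP and the LUMO of partner B at -1.0 eV at B3LYP-D3(BJ)/def2-SVP. For the opposite pairing it places the HOMO of partner B at -7.3 eV at B3LYP-D3(BJ)/def2-SVP and the LUMO of partner A at -1.0 eV at B3LYP-D3(BJ)/def2-SVP. The gap from the HOMO of partner A to the LUMO of partner B at B3LYP-D3(BJ)/def2-SVP, 5.2 eV, is smaller than the gap from the HOMO of partner B to the LUMO of partner A at B3LYP-D3(BJ)/def2-SVP, 6.3 eV. Partner A has given up 0.05 e of charge at the transition state, and partner B has taken up 0.05 e of charge at the transition state. Atom by atom, the ketene end of the new carbon-carbon bond shows C3 with a charge of -0.37 e at the reactant end of the path and C3 with a charge of -0.30 e at the transition state. The aldehyde end shows C2 with a charge of 0.27 e at the reactant end of the path and C2 with a charge of 0.22 e at the transition state.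

Energies next. For these, the level is ωB97M-V/def2-TZVP//B3LYP-D3(BJ)/def2-SVP in the gas phase and the energies are given in electronic energy, unless something else is named; a barrier is counted from the complex of the two partners. What does it cost to bend the two molecules into their saddle-point shapes? The electronic distortion energy of partner B at B3LYP-D3(BJ)/def2-SVP in the gas phase, 8.2 kcal/mol, is smaller than that of partner A, 18.5 kcal/mol. Against that cost stands an electronic interaction energy of -9.8 kcal/mol between the two distorted partners at the transition state at B3LYP-D3(BJ)/def2-SVP in the gas phase. Across the whole step the calculation has a -33.8 kcal/mol reaction energy in electronic energy between the minima at the two ends of the path at ωB97M-V/def2-TZVP//B3LYP-D3(BJ)/def2-SVP in the gas phase.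

A continuum medium is worth one line each. Going from the gas phase to the SMD (solvation model based on density) continuum model of toluene at B3LYP-D3(BJ)/def2-SVP, in electronic energy, raises the barrier, counted from the separated molecules, by 1.4 kcal/mol. Going from the gas phase to the SMD (solvation model based on density) continuum model of acetonitrile at B3LYP-D3(BJ)/def2-SVP, in electronic energy, raises the barrier, counted from the separated molecules, by 2.1 kcal/mol.

Last comes the climb from the complex, across the levels. With the saddle point and the minima on both sides kept as optimised at B3LYP-D3(BJ)/def2-SVP, the barrier in electronic energy above the complex of the two partners in the gas phase comes to 22.8 kcal/mol at B3LYP-D3(BJ)/def2-SVP, 26.5 kcal/mol at M06-2X/6-311+G(d,p), 26.1 kcal/mol at M06-2X/def2-TZVP, 25.5 kcal/mol at ωB97X-D/def2-SVP and 25.3 kcal/mol at ωB97M-V/def2-TZVP. The blind forecast of 33.0 kcal/mol for the barrier in electronic energy above the complex of the two partners at ωB97M-V/def2-TZVP//B3LYP-D3(BJ)/def2-SVP in the gas phase was 7.7 kcal/mol too high.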